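The reactant `Oc1[cH:1][n:5]c[nH]1` is a five-membered ring with two nitrogen atoms, one of which carries a hydrogen while the other, N5, carries none. C1 is a ring carbon bonded directly to N5. Its other ring neighbour is the carbon that bears the hydroxyl group. C1 holds the hydrogen H1. In the product `Oc1[c-:1][nH:5][cH+][nH]1` both ring nitrogens carry a hydrogen, C1 is drawn with a negative formal charge, and the carbon between the two nitrogens is drawn with a positive one. Two bonds change: C1-H1 breaks and N5-H1 forms. C1, N5 and H1 make up a ring of three atoms at the transition state, so the hydrogen moves between two atoms that are themselves bonded. The labelled reaction is `Oc1[nH]c[n:5][cH:1]1>>Oc1[nH][cH+][nH:5][c-:1]1`.

From the structures alone, the forecaster reasoned that the product would lie high above the reactant, since a lone pair left on C1 should have only one adjacent nitrogen to support it directly. It reasoned that the transition state should therefore resemble the product and be late. The forecaster expected C1-H1 to give way ahead of N5-H1, with the hydrogen leaning toward nitrogen while the new bond would still be forming. Both changes were expected to fall around a single saddle point in one continuous stage, because the forecaster thought that nothing in the ring could hold a detached hydrogen. For the barrier, the forecaster assumed that the cost of the tight three-centre geometry should come on top of the energy of the step.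

Two conventions are needed to follow the path. On energies, barriers are counted from the minimum at the reactant end of the path; unless something else is named they are given in electronic energy, in the gas phase, at B3LYP-D3(BJ)/def2-SVP. On the bonding measures, by bond order is meant the Wiberg bond order in the IAO basis, by charge the IAO charge.

The place to look near the reactant end is the position of H1 relative to its two partners, C1 and N5. At this level, 13% into the stretch of the path in which the bonds change, the energy at B3LYP-D3(BJ)/def2-SVP stands at 60.5 kcal/mol; N5-H1 is 1.50 Å long (bond order 0.09), C1-H1 is 1.15 Å long (0.83).

Next to inspect is the region of the energy maximum, where H1 bridges the two ring atoms. There the calculation gives the following: 55% into that stretch the energy stands at 83.6 kcal/mol; N5-H1 is 1.17 Å long (bond order 0.49), C1-H1 is 1.37 Å long (0.37). This point coincides with the saddle, for which the calculation places the transition state lies at 55% of the stretch of the path in which the bonds change. On its position, the blind forecast that the transition state would be late does not hold: the transition state is central.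

How do the two bonds share the stretch? For the forming bond, N5-H1 is half changed at 51% of the stretch of the path in which the bonds change; for the breaking one, C1-H1 is half changed at 47% of that stretch. On the sequence, the blind forecast that C1-H1 would change before N5-H1 along the path stays open: the calculation does not settle it. On the form of the path, the forecast that the path would run in one stage holds: along the path the bonds change in one stage.

What remains is the height of the climb. The level of the geometry gives a barrier of 83.6 kcal/mol in electronic energy above the minimum at the reactant end of the path at B3LYP-D3(BJ)/def2-SVP in the gas phase, and the single-point refinement gives a barrier of 83.0 kcal/mol in electronic energy above the minimum at the reactant end of the path at ωB97M-V/def2-TZVP//B3LYP-D3(BJ)/def2-SVP in the gas phase. On the height, the blind forecast of 80.0 kcal/mol for the barrier in electronic energy above the minimum at the reactant end of the path at B3LYP-D3(BJ)/def2-SVP in the gas phase came out 3.6 kcal/mol too low.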